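Notes to self on this step: `c1c(ccc(c1)[C@@H](CC)NC(=O)c1cnn2c[c:4](cnc21)[Cl:8])OC.c1c[c:7]([O-:2])ccc1F>>n1c2n(ncc2C(N[C@H](CC)c2ccc(cc2)OC)=O)c[c:4](c1)[O:2][c:7]1ccc(cc1)F.[Cl-:8]`.

The forecaster reasoned that C4 lay meta-like to the ring nitrogens. It reasoned that negative charge pushed in at C4 would land on the two neighbouring ring carbons and the fusion carbon, and that no ring nitrogen would take it directly. The forecaster judged the ring electron-poor as a whole, but it thought the activation only inductive. In the forecaster's view no stable addition intermediate should form, and a single concerted displacement should have one transition state. Chloride should be a good leaving group in the gas phase, which should favour that picture. The forecaster judged the 4-fluorophenoxide a moderately weak oxygen nucleophile, so little driving force would be available. It expected a transition state fairly central or slightly late in carbon-oxygen bond formation. The forecaster expected the anion to be bound to the substrate by a weak contact with the amide hydrogen or with ring hydrogens. It reasoned that much of this binding would be lost at C4 because the amide would sit too far away, and that this would raise the barrier. The forecaster pictured C4-O2 well formed at the saddle point but clearly longer than a normal aryl ether bond. It expected C4-Cl8 to stretch as C4 pyramidalised and chloride began to leave.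

Now the drawing itself. In the product O2 is bonded to C4 and chloride stands apart: C4-O2 forms and C4-Cl8 breaks. As drawn, the step is an attack by an anionic nucleophile at a halogen-bearing aromatic carbon.

Then the numbers. The origin of energies and geometries is OrbMol v2 (a neural network potential). The measure is gas-phase electronic energy, from the complex of both partners.

For this step the calculation finds a barrier that comes to 23.2 kcal/mol. The blind guess of 24.0 kcal/mol for the barrier lies 0.8 kcal/mol over the calculated value. Overall the step shows a reaction energy of -18.8 kcal/mol from the first minimum to the last, the products lying together as one complex. At this level, and from complex to complex, the step is more downhill than the forecast of little driving force suggested. The start is one located arrangement of the partners, in one conformer, which need not be the lowest.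

Next, the bonds at the saddle point. GFN2-xTB gave the Wiberg bond orders and the charges. The optimised structure carries a bond order of 0.62 for C4-O2 at the transition state and a bond order of 0.83 for C4-Cl8, next to a bond order of 1.14 for C7-O2. On charge, the substrate has taken up electron density at the transition state, and the 4-fluorophenoxide has given up electron density at the saddle point.

Now the lengths, with C4-O2 up. The product has a C4-O2 separation of 1.37 Å at the product end of the path, and the saddle point shows a C4-O2 distance of 1.66 Å at the saddle point. The forecast of 1.85 Å for C4-O2 is 0.19 Å longer than the calculated value.

Over to the bond to chlorine. The reactant has C4-Cl8 at 1.72 Å in the path's first minimum, and the saddle point shows a C4-Cl8 distance of 1.84 Å at the saddle point. The forecast of 2.12 Å for C4-Cl8 is 0.28 Å longer than the calculated value. The potential aims to copy ωB97M-V in def2-TZVPD. To agree with DFT on steps of this kind, the energy of the saddle point was lowered by three tenths of a kcal/mol.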